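A: Bonds to make in `[H]/[N:9]=[C:3](C)\[C:5](C)=[C:1](\C)O>>C[C:3]12[NH:9][C:5]1(C)[C:1]2(C)O`: C1-C3 and C5-N9. No bond breaks outright: C1-C5 drops to a single bond, and C3-N9 drops to a single bond.

B: Read the reactant for me, atom by atom.

A: N9 carries a hydrogen and is double-bonded to C3. C3 bears a methyl group and is joined to C5. C5 bears a methyl group and is double-bonded to C1, and C1 bears a methyl group and the hydroxyl group. The chain runs N9, C3, C5, C1.

B: So each end of the chain reaches across to the atom two along: N9 goes to C5, and C1 goes to C3.

A: Yes. In the drawn product N9 carries its hydrogen and is bonded to both C3 and C5. C1 holds its methyl group and its hydroxyl group and is bonded to both as well. C1-C3 closes one three-membered ring and C5-N9 closes the other, with C3 and C5 in both rings. No bond to the hydroxyl group or to a methyl group changes.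

B: In the transition state the reacting atoms C1, C3, C5 and N9 form a ring of four atoms.

A: Two conventions for what comes next. Barriers are counted from the minimum at the reactant end of the path; unless something else is named they are given in electronic energy, in the gas phase, at B3LYP-D3(BJ)/def2-SVP. By bond order is meant the Wiberg bond order in the IAO basis, by charge the IAO charge.

B: What are the distances C1-C3 and C5-N9 on the climb?

A: 24% into the stretch of the path in which the bonds change, the electronic energy at B3LYP-D3(BJ)/def2-SVP in the gas phase stands at 60.9 kcal/mol above the minimum at the reactant end of the path; C1-C3 is 2.04 Å long (bond order 0.16), C5-N9 is 2.26 Å long (0.14).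

B: How high is the top of the path?

A: The climb comes out as an 87.7 kcal/mol barrier in electronic energy above the minimum at the reactant end of the path at B3LYP-D3(BJ)/def2-SVP in the gas phase. Beside it stands a 90.3 kcal/mol barrier in electronic energy above the minimum at the reactant end of the path at ωB97M-V/def2-TZVP//B3LYP-D3(BJ)/def2-SVP in the gas phase.

B: Where along the stretch does the transition state lie?

A: The transition state comes at 56% of the stretch of the path in which the bonds change, and judged by how far the bond changes have come, the transition state is late. Along the path the bonds change in one stage.

B: What do C1-C3 and C5-N9 look like on the descent?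

A: 99% into the stretch of the path in which the bonds change, the electronic energy at B3LYP-D3(BJ)/def2-SVP in the gas phase stands at 60.7 kcal/mol above the minimum at the reactant end of the path; C1-C3 is 1.53 Å long (bond order 0.90), C5-N9 is 1.76 Å long (0.87). At 99% of that stretch the path is not yet at its end: the energy there lies 17.1 kcal/mol above the minimum at the product end of the path. The step carries a 43.6 kcal/mol reaction energy in electronic energy between the minima at the two ends of the path at B3LYP-D3(BJ)/def2-SVP in the gas phase.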